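`[N-:8]=[N+:7]=[O:4].CCC[CH:9]=[CH2:2]`

A propyl chain sits on C9 of the alkene `CCC[CH:9]=[CH2:2]`, and C2 at the other end of its double bond is a methylene end with two hydrogens. The other partner, `[N-:8]=[N+:7]=[O:4]`, is a bare chain of three atoms, with O4 and N8 at its ends and N7 between them; N7 bears a formal plus charge and N8 a formal minus charge. The two molecules meet in the product `CCC[C@@H:9]1[O:4][N:7]=[N:8][CH2:2]1`. As drawn, from left to right, this step is a 1,3-dipolar cycloaddition of nitrous oxide to an alkene.

On the product side two bonds are new: O4-C9 forms at the carbon that bears the propyl chain, and N8-C2 forms at the methylene end. A ring of five atoms closes, running O4, N7, N8, C2, C9. O4-N7 drops to a single bond, and C9-C2 drops to a single bond. Every atom of the product is drawn with zero formal charge. C9 carries the propyl chain, a hydrogen, O4 and C2, and is drawn as a stereocentre. C2 is a ring methylene group between N8 and C9.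

The comparison is of electronic energies in the gas phase; the geometries come from B3LYP-D3(BJ)/def2-SVP and stay the same at both levels; by reaction energy is meant the difference between the separate, relaxed molecules of the two sides. From B3LYP-D3(BJ)/def2-SVP to ωB97M-V/def2-TZVP this step's reaction energy goes from -9.6 kcal/mol to -14.0 kcal/mol; that is a shift of -4.4 kcal/mol. In this class, with 284 steps counted, shifts run from -6.0 kcal/mol to -3.9 kcal/mol in eight cases of ten, with a median of -4.8 kcal/mol; this step is among those counted and lies inside that span. With a further step of this class in hand, its reaction energy at B3LYP-D3(BJ)/def2-SVP less 4.8 kcal/mol stands for the one at ωB97M-V/def2-TZVP, usually to within 1.2 kcal/mol (how far that span reaches from its median); the margin tells how well the one level can stand in for the other in this class, not how accurate either is. Worked on this step, -9.6 kcal/mol less 4.8 kcal/mol makes -14.4 kcal/mol, against -14.0 kcal/mol at ωB97M-V/def2-TZVP, 0.4 kcal/mol away, inside the margin; the rule aside, 4.4 kcal/mol separates the value at B3LYP-D3(BJ)/def2-SVP from the value at ωB97M-V/def2-TZVP.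

How often such an estimate holds was counted on some computed cases of the class; for further cases it may hold less often.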